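In `C[CH2:2]/[N+:7]([O-:8])=[N:4]\O` an ethyl group is attached through its methylene carbon C2 to N7, which carries a formal positive charge. N7 also bears O8, which carries a formal negative charge, and a double bond joins N7 to N4, the atom that holds the hydroxy group. The single molecule gives `C[CH2:2][O:8]/[N:7]=[N:4]/O`. This step is classed by the bonds that change in it: a carbon-oxygen bond forms and a carbon-nitrogen bond breaks; the other members are steps that start from one molecule, taken from a public data set and computed anew, that share this pattern. Of a structure only the changing bonds, and which of them have an atom in common, decide on membership; 10 non-hydrogen atoms is the largest member's size. Beyond its bond to N7, C2 carries a methyl group and two hydrogens, and O8 has N7 as its one bonded neighbour. C2 and O8 are linked in the reactant through N7 alone. In this step the bond that forms is C2-O8, and the bond that breaks is C2-N7, so C2 is the atom common to both changes. At the saddle point three of the four labelled atoms, C2, N7 and O8, form a ring, and N4 lies outside it. In the product C2 bears O8 in place of N7, O8 bears C2 and N7 as an ethoxy oxygen, and N7 bears that oxygen and its double bond to N4, with both formal charges gone. The two barriers told here count from the minimum at the reactant end of the path; in this class one molecule passes through the saddle point; all at B3LYP-D3(BJ)/def2-SVP in the gas phase, the geometries and harmonic frequencies too. Zero-point energy is what a molecule's vibrations keep at absolute zero; a barrier takes in its change from starting point to saddle point. In electronic energy the barrier is 67.2 kcal/mol, with zero-point energy 64.0 kcal/mol: this step's correction comes to -3.2 kcal/mol. Over 137 counted steps of the class: a median correction of -2.1 kcal/mol, -2.7 kcal/mol to -0.9 kcal/mol for four in five; this step's correction lies under that range. With only the electronic barrier of a further step in hand: take off 2.1 kcal/mol, keep 1.2 kcal/mol as margin; at least four of five counted steps lay inside. Applied here the rule yields 65.1 kcal/mol, the calculation 64.0 kcal/mol; that leaves 1.1 kcal/mol, which is inside the margin; the margin is the greater distance from the median to an end of the range, so a step past the end nearer the median may still fall inside it.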